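`CO[C:4]1=[C:9](C(C)(C)C)[CH2:7][S:6](=O)(=O)[CH2:3]1`

What sits where? C4 carries a methoxy group. C9 carries a tert-butyl group. C4 and C9 share the ring double bond. C3 is a methylene carbon bonded to C4 and S6. C7 is a methylene carbon bonded to C9 and S6. S6 carries two oxygens. The ring of the reactant has five members.

I write the step down: `CO[C:4]1=[C:9](C(C)(C)C)[CH2:7][S:6](=O)(=O)[CH2:3]1>>CO[C:4]([C:9](C(C)(C)C)=[CH2:7])=[CH2:3].O=[S:6]=O`. The step drawn here, read from left to right, is a cheletropic loss of sulfur dioxide from a 3-sulfolene to a diene.

Now I read the changes off the drawing. Two bonds break: C7-S6 and C3-S6. C7-C9 rises to a double bond. C4-C3 rises to a double bond. C9-C4 drops to a single bond. S6 keeps both its oxygens. No hydrogen moves. The diene still has the methoxy group on C4 and the tert-butyl group on C9. Its two double bonds end in C3 and C7. That much I can commit to from the drawing alone.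

Now the expectation from the structures. The forecaster reasoned that these changes would belong to one event through a single transition state. The forecaster pictured a path with no intermediate. The forecaster reasoned that the methoxy group would support the electron deficiency developing at C3, so C3-S6 should stretch ahead of C7-S6; that premise is probably mistaken, since a donor on C4 is conjugated through the ring double bond with a deficiency at C7, not at C3. The forecaster thought the tert-butyl group would leave that order alone. The forecaster judged that the transition state would be central. The forecaster reasoned that the methoxy group should lower the barrier a little, and that the tert-butyl group should cancel part of that.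

I take the path now, from the reactant end. Barriers are counted from the minimum at the reactant end of the path; unless something else is named they are given in electronic energy, in the gas phase, at B3LYP-D3(BJ)/def2-SVP. The bond orders are of Wiberg's kind, in the IAO basis.

I watch C7-S6 and C3-S6 on the climb: at 26% of the stretch of the path in which the bonds change the electronic energy at B3LYP-D3(BJ)/def2-SVP in the gas phase is 12.5 kcal/mol above the minimum at the reactant end of the path, with C7-S6 at 2.09 Å (bond order 0.56), C3-S6 at 1.92 Å (0.66).

Where does the transition state lie? The transition state comes at 49% of the stretch of the path in which the bonds change. The blind forecast that the transition state would be central holds: judged by how far the bond changes have come, the transition state is central.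

The climb to that point is a barrier in electronic energy above the minimum at the reactant end of the path at B3LYP-D3(BJ)/def2-SVP in the gas phase that comes to 17.6 kcal/mol. Beside it stands a barrier in electronic energy above the minimum at the reactant end of the path at ωB97M-V/def2-TZVP//B3LYP-D3(BJ)/def2-SVP in the gas phase that comes to 31.8 kcal/mol. For the height, the blind forecast of 35.0 kcal/mol for the barrier in electronic energy above the minimum at the reactant end of the path at B3LYP-D3(BJ)/def2-SVP in the gas phase lies 17.4 kcal/mol over the calculated value.

Do C7-S6 and C3-S6 change together or one after the other? C7-S6 is half changed at 43% of the stretch of the path in which the bonds change, and C3-S6 is half changed at 58% of that stretch. On the sequence of these two bonds, the blind forecast that C3-S6 would change before C7-S6 along the path has the numbers leaning against it: they put C7-S6 ahead, though not by enough on every measure for a firm call.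

I return to C7-S6 and C3-S6: at 50% of the stretch of the path in which the bonds change the electronic energy at B3LYP-D3(BJ)/def2-SVP in the gas phase is 17.5 kcal/mol above the minimum at the reactant end of the path, with C7-S6 at 2.39 Å (bond order 0.31), C3-S6 at 2.09 Å (0.49). At 50% of that stretch the path is not yet at its end: the energy there lies 21.5 kcal/mol above the minimum at the product end of the path. The calculation gives a -4.0 kcal/mol reaction energy in electronic energy between the minima at the two ends of the path at B3LYP-D3(BJ)/def2-SVP in the gas phase. The blind forecast that the path would run in one stage holds: the path runs in one stage. With the geometries unchanged, a better level, ωB97M-V/def2-TZVP, gives this step a reaction energy of +10.1 kcal/mol. In electronic energy the step is therefore uphill, not downhill.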